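Student: What does this step between an azide and a nitrile do to its atoms, and what should I take from its numbers?

Tutor: Start from the drawing: `CC(C)[N:8]=[N+:2]=[N-:1].FC(F)(F)[C:6]#[N:4]>>CC(C)[n:8]1[n:2][n:1][n:4][c:6]1C(F)(F)F`. On the left, N8 carries an isopropyl group and C6 carries a trifluoromethyl group. The step drawn here, read from left to right, is a 1,3-dipolar cycloaddition of an organic azide to a cyano group. The azide partner is isopropyl azide, a chain of three nitrogens, N8, N2 and N1, in which N2 bears a formal positive charge and N1 a formal negative charge. The other partner is trifluoroacetonitrile, where C6 is triply bonded to N4 and N4 has no further substituent. The right-hand side is one molecule, a tetrazole: a five-membered ring of four nitrogens and one carbon, running N8, N2, N1, N4, C6 and back to N8. Two bonds form, N8-C6 and N1-N4. No bond breaks, and no atom or group leaves either molecule. C6-N4, triple on the left, is a ring bond on the right, and N2 and N1 carry no formal charge in the product. In the product the isopropyl group and the trifluoromethyl group stand on neighbouring ring atoms.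

The geometries come from B3LYP-D3(BJ)/def2-SVP and stay the same at both levels; all energies are electronic energies in the gas phase; by reaction energy is meant the difference between the separate, relaxed molecules of the two sides. At B3LYP/def2-SVP this step's reaction energy is -34.6 kcal/mol; at B3LYP-D3(BJ)/def2-SVP it is -40.3 kcal/mol; the shift is -5.7 kcal/mol. In this class, with 31 steps counted, the same change of level shifts the reaction energy by -6.8 kcal/mol in the median, by -8.5 kcal/mol to -5.7 kcal/mol in eight of ten; this step is among those counted and lies at the upper end of that span. With a further step of this class in hand, its reaction energy at B3LYP/def2-SVP less 6.8 kcal/mol stands for the one at B3LYP-D3(BJ)/def2-SVP, usually to within 1.7 kcal/mol (how far that span reaches from its median); it is the shift's spread that the margin measures: how near either level comes to the true value is another matter. This step by the rule: -34.6 kcal/mol less 6.8 kcal/mol comes to -41.4 kcal/mol, against -40.3 kcal/mol at B3LYP-D3(BJ)/def2-SVP, a gap of 1.1 kcal/mol, inside the margin; without the median shift the two values lie 5.7 kcal/mol apart.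

How often such an estimate holds was counted on some computed cases of the class; for further cases it may hold less often.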